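Which groups sit on the reacting atoms, as drawn? The reaction is `C[N+:5](=[CH2:7])[N-:1]C(=O)c1ccccc1.N#CC[C:3]#[CH:8]>>C[N:5]1[CH2:7][C:3](CC#N)=[CH:8][N:1]1C(=O)c1ccccc1`.

As drawn, from left to right, this step is a 1,3-dipolar cycloaddition of an azomethine imine to an alkyne.

What stands on the left-hand side? There are two separate molecules. In `C[N+:5](=[CH2:7])[N-:1]C(=O)c1ccccc1`, N5 carries a methyl group and a formal positive charge, and a double bond joins it to C7, a methylene end with two hydrogens. N5 is also bonded to N1, which carries a formal negative charge and a benzoyl group, with the carbonyl carbon directly on N1. In `N#CC[C:3]#[CH:8]`, a triple bond joins C3 to C8. C8 is the end of the alkyne and carries one hydrogen, while C3 carries a cyanomethyl group, a methylene bearing the cyano group.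

What stands on the right-hand side? There is one molecule, `C[N:5]1[CH2:7][C:3](CC#N)=[CH:8][N:1]1C(=O)c1ccccc1`, and it has no formal charges. Its ring has five members, two nitrogens and three carbons.

Which end meets which? C7 bonds to C3, the alkyne carbon with the cyanomethyl group, and N1 bonds to C8, the alkyne carbon with the hydrogen. The new bonds are C7-C3 and N1-C8, and these two bonds join the two molecules into the ring.

What becomes of the multiple bonds at these atoms? C7-N5 drops to a single bond. C3-C8 is drawn triple on the left and double on the right.

Electronic energies in the gas phase are used throughout; by reaction energy is meant the difference between the separate, relaxed molecules of the two sides; one set of geometries, optimised at B3LYP-D3(BJ)/def2-SVP, serves both levels.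

At B3LYP-D3(BJ)/def2-SVP this step's reaction energy is -64.5 kcal/mol; at B3LYP-D3(BJ)/def2-TZVP it is -57.0 kcal/mol; that is a shift of +7.5 kcal/mol.

Within the class, over 448 counted steps, the shift has a median of +9.2 kcal/mol, eight of ten from +8.2 kcal/mol to +10.2 kcal/mol; this step is among those counted and lies under that span.

With a further step of this class in hand, its reaction energy at B3LYP-D3(BJ)/def2-SVP plus 9.2 kcal/mol stands for the one at B3LYP-D3(BJ)/def2-TZVP, allowing 1.0 kcal/mol, that span's farthest reach from its median; it is the shift's spread that the margin measures: how near either level comes to the true value is another matter.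

Applied to this step, the rule turns -64.5 kcal/mol into -55.3 kcal/mol (plus 9.2 kcal/mol), against -57.0 kcal/mol at B3LYP-D3(BJ)/def2-TZVP, 1.7 kcal/mol away, outside the margin; the rule aside, 7.5 kcal/mol separates the value at B3LYP-D3(BJ)/def2-SVP from the value at B3LYP-D3(BJ)/def2-TZVP.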